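Start with the frontier orbitals of the two molecules in `CCC[C:2]#[N+:3][CH2-:9].CN(C)C(=O)[C:7]#[N:8]>>CCC[C:2]1=[N:3][CH2:9][N:8]=[C:7]1C(=O)N(C)C`. Partner A is `[CH2-:9][N+:3]#[C:2]CCC`, which bears C2, N3 and C9, and partner B is `CN(C)C(=O)[C:7]#[N:8]`, which bears C7 and N8. What has to be known first is where each orbital lies. The calculation places the HOMO of partner A at -5.3 eV at B3LYP-D3(BJ)/def2-SVP and the LUMO of partner A at -0.1 eV at B3LYP-D3(BJ)/def2-SVP. Beside them stand the HOMO of partner B at -7.5 eV at B3LYP-D3(BJ)/def2-SVP and the LUMO of partner B at -1.5 eV at B3LYP-D3(BJ)/def2-SVP. Which pairing of a filled with an empty orbital is the closer one? The gap from the HOMO of partner B to the LUMO of partner A at B3LYP-D3(BJ)/def2-SVP, 7.4 eV, is larger than the gap from the HOMO of partner A to the LUMO of partner B at B3LYP-D3(BJ)/def2-SVP, 3.8 eV.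

Orbital energies belong to the separate molecules, so turn to the drawing. The step drawn here, read from left to right, is a 1,3-dipolar cycloaddition of a nitrile ylide to a cyano group. Partner A carries a propyl group on C2, and its nitrogen, N3, holds the formal positive charge, with the formal negative charge on the methylene end, C9. Partner B carries a dimethylamide group on C7. Two bonds form, C2-C7 and C9-N8. The product holds a five-membered ring.

What does the drawing leave open? How long are the two new bonds at the saddle point, and how far has each come? The optimised structure, with a single imaginary frequency of 139i cm-1, has 2.24 Å for C2-C7 and 2.72 Å for C9-N8 at the transition state. Lengths answer only part of the question. The charges are IAO charges and the bond orders are of Wiberg's kind, in the IAO basis, at B3LYP-D3(BJ)/def2-SVP. On that measure the saddle point has C2-C7 with a bond order of 0.25 at the transition state and C9-N8 with a bond order of 0.14. C2-C7 has covered 24% of the way to its product bond order, and C9-N8 has covered 13% of the way to its product bond order. Where does that put the saddle point on the path? On average the two forming bonds stand at 19% of their change in bond order, and the saddle point is early.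

Which partner actually gives electrons on the way there? Partner A has given up 0.23 e of charge at the transition state, and partner B has taken up 0.23 e of charge at the transition state.

What does it cost to bend each partner into shape? Unless something else is named, an energy here is an electronic energy at ωB97M-V/def2-TZVP on geometries from B3LYP-D3(BJ)/def2-SVP in the gas phase and a barrier is counted from the complex of the two partners. For the bending itself, the electronic distortion energy of partner B at B3LYP-D3(BJ)/def2-SVP in the gas phase, 8.7 kcal/mol, is larger than that of partner A, 5.5 kcal/mol. Against that cost stands an electronic interaction energy of -16.2 kcal/mol between the two distorted partners at the transition state at B3LYP-D3(BJ)/def2-SVP in the gas phase. How high is the climb, then? The calculation gives a barrier of 9.7 kcal/mol in electronic energy above the complex of the two partners at ωB97M-V/def2-TZVP//B3LYP-D3(BJ)/def2-SVP in the gas phase. And where does the step end? The path closes with a reaction energy of -61.0 kcal/mol in electronic energy between the minima at the two ends of the path at ωB97M-V/def2-TZVP//B3LYP-D3(BJ)/def2-SVP in the gas phase.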